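In `c1cc(/[C:6]([CH:3]=[CH2:2])=[CH:7]/[CH:1]=[CH:4]\[CH3:9])co1>>c1cc([C:6](=[CH:3]/[CH3:2])/[CH:7]=[CH:1]\[CH:4]=[CH2:9])co1`, the bond H9-C2 has to be made and the bond H9-C9 has to be broken, so what does that mean for the rest of the molecule?

The step drawn here, read from left to right, is a [1,7]-sigmatropic hydrogen shift.

Let us take the reactant atom by atom, because the answer lies in how the reacting atoms are connected. C6 is the branching point and bears no hydrogen. It carries the furan ring, a five-membered ring joined to C6 through a carbon that is not bonded to the ring oxygen. C6 also carries C3 by a single bond, and it is joined to C7 by a double bond. C3 bears one hydrogen and is double-bonded to C2, a methylene end with two hydrogens. C7 bears one hydrogen and has a single bond to C1. C1 and C4 each bear one hydrogen and share a double bond. C4 has a single bond to C9, a methyl group, and H9 is one of the three hydrogens of that methyl group.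

So you have an open chain of seven carbons, C2, C3, C6, C7, C1, C4 and C9, with C2 at one end and C9 at the other. Three double bonds alternate with single bonds along it.

Now the changes. H9-C9 breaks at one end of the chain and H9-C2 forms at the other. The double bonds change places along the chain: C3-C2, C7-C6 and C4-C1 each drop to a single bond, while C6-C3, C1-C7 and C9-C4 each rise to a double bond. New in the product are a methyl group at C2, which now bears the former H9, and a methylene end at C9. The furan ring has no bond on the list of changes.

Both barriers count from the reactant at its lowest located minimum, at B3LYP-D3(BJ)/def2-SVP, with geometries and harmonic frequencies of that level, as an ideal gas at 298.15 K and 1 atm; in this class one molecule passes through the saddle point.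

A Gibbs free energy of activation adds to the electronic barrier the changes in zero-point energy, thermal enthalpy and, times minus the temperature, entropy.

A correction of -0.5 kcal/mol leads from 21.8 kcal/mol in electronic energy to 21.3 kcal/mol in free energy.

In the 333 reactions counted for this class the median correction is -0.6 kcal/mol, four in five from -1.4 kcal/mol to 0.0 kcal/mol; here it lies inside that range.

Taking 0.6 kcal/mol off the electronic barrier of each of these reactions gave the one in free energy to within 0.8 kcal/mol in at least four cases in five: the margin to keep.

What the median correction gives here, 21.2 kcal/mol, misses the computed 21.3 kcal/mol by 0.1 kcal/mol: inside the margin.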